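`FC(F)[CH2:1][OH:5].C[Si](C)(C)C[N:9]=[CH2:2]`

I start with what is drawn. C1 bears the difluoromethyl group, the hydroxyl oxygen O5 and two hydrogens, one of them H1. H5 sits on O5. In the other partner, N9 carries a methylene with a trimethylsilyl group on it, and N9 is double-bonded to C2. C2 is a methylene end with no further group.

I write the step down: `FC(F)[CH2:1][OH:5].C[Si](C)(C)C[N:9]=[CH2:2]>>FC(F)[CH:1]=[O:5].C[Si](C)(C)C[NH:9][CH3:2]`.

The step drawn here, read from left to right, is an uncatalysed transfer of two hydrogens from an alcohol to an imine.

Now I count the bonds. H1-C1 and O5-H5 break. H1-C2 and H5-N9 form. So H1 must cross from C1 to C2, and H5 must cross from O5 to N9. C1-O5 rises to a double bond, and C2-N9 drops to a single bond.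

What would one expect from these structures? The forecaster reasoned that the difluoromethyl group would make H5 easy to give up. It reasoned that the same group would make the H1 shift costly. The forecaster concluded that the hydride motion would be the expensive part. The forecaster expected O5-H5 to lengthen before H1-C1 gave way. It pictured charge separation building up and then pulling H1 across from C1. The transition state should sit roughly midway. The forecaster expected H5 largely moved and H1 in flight there. The forecaster expected two consecutive stages through one saddle. The forecaster judged the barrier from the electron-poor C1 and the missing activator.

Now I go to the calculation. Here the level is B3LYP-D3(BJ)/def2-SVP in the gas phase, energies are told in electronic energy and a barrier is measured from the complex of the two partners, save where something else is named. Bond orders are Wiberg bond orders in the IAO basis.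

I look at H1 between C1 and C2, and at H5 between O5 and N9. At 5% of the stretch of the path in which the bonds change, the electronic energy at B3LYP-D3(BJ)/def2-SVP in the gas phase is 19.3 kcal/mol above the complex of the two partners, with H1-C2 at 1.83 Å (bond order 0.07), H5-N9 at 1.54 Å (0.18), H1-C1 at 1.11 Å (0.86), O5-H5 at 1.00 Å (0.69).

Where does the transition state lie? The transition state is reached at 43% of the stretch of the path in which the bonds change. The blind forecast that the transition state would be central holds: the four forming and breaking bonds have made 54% of their change in bond order at the transition state, on average: by that measure (under 40% early, over 60% late) it is central; where it lies on the way, in per cent of the stretch, is another measure.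

How high is the climb to it? The calculation gives a 40.4 kcal/mol barrier at ωB97M-V/def2-TZVP//B3LYP-D3(BJ)/def2-SVP in the gas phase, in electronic energy, above the complex of the two partners. Beside it stands a 35.0 kcal/mol barrier at B3LYP-D3(BJ)/def2-SVP in the gas phase, in electronic energy, above the complex of the two partners. The blind forecast of 34.0 kcal/mol for the barrier in electronic energy above the complex of the two partners at B3LYP-D3(BJ)/def2-SVP in the gas phase was 1.0 kcal/mol too low, which counts as a hit.

Do the four bonds change in one run or one after the other? The blind forecast that the path would run in two stages does not hold: along the path the bonds change in one stage. As to the sequence at the two breaking bonds, the forecast that O5-H5 would change before H1-C1 along the path holds: along the path O5-H5 changes before H1-C1.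

I check O5-H5 and H1-C1 bond by bond. O5-H5 is half changed at 32% of the stretch of the path in which the bonds change, and H1-C1 is half changed at 49% of that stretch. I turn then to H5-N9 and H1-C2. H5-N9 is half changed at 32% of that stretch, and H1-C2 is half changed at 51% of that stretch.

I go on along the path and look again at the former H1 on C2 and the former H5 on N9. At 93% of the stretch of the path in which the bonds change, the electronic energy at B3LYP-D3(BJ)/def2-SVP in the gas phase is 20.2 kcal/mol above the complex of the two partners, with H1-C2 at 1.13 Å (bond order 0.85), H5-N9 at 1.02 Å (0.86), H1-C1 at 1.88 Å (0.08), O5-H5 at 1.85 Å (0.04).

At 93% of that stretch the path is not yet at its end: the energy there lies 5.8 kcal/mol above the minimum at the product end of the path. The step comes to a reaction energy of 14.4 kcal/mol at B3LYP-D3(BJ)/def2-SVP in the gas phase, in electronic energy, between the minima at the two ends of the path.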